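`[CH:6]#[N+:1][NH-:5].CCC/[CH:2]=[CH:9]/C`

The case turns on a ring of five atoms, C6, N1, N5, C9 and C2, in which the bonds of this step change. Three of these atoms come from one partner and two from the other. The step as drawn is `[CH:6]#[N+:1][NH-:5].CCC/[CH:2]=[CH:9]/C>>CCC[C@@H:2]1[CH:6]=[N:1][NH:5][C@H:9]1C`. The step drawn here, read from left to right, is a 1,3-dipolar cycloaddition of a nitrile imine to an alkene.

In the nitrile imine `[CH:6]#[N+:1][NH-:5]`, the chain runs from C6, which bears one hydrogen, through N1 to N5, which also bears one hydrogen. C6 and N1 are joined by a triple bond as drawn; N1 carries a formal positive charge and N5 a formal negative one. The alkene `CCC/[CH:2]=[CH:9]/C` offers C2, which bears the propyl chain, and C9, which bears the methyl group, joined by a double bond. Reading across to the product `CCC[C@@H:2]1[CH:6]=[N:1][NH:5][C@H:9]1C`, two bonds form: C6-C2 and N5-C9. C2-C9 drops to a single bond, and C6-N1 is drawn as a double bond on the product side. The formal charges on N1 and N5 are absent from the drawn product, which keeps the propyl chain on C2, the methyl group on C9 and the hydrogen on N5. Open from the drawing alone are the height of the barrier and the place of the transition state.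

Throughout, unless something else is named, an energy here is an electronic energy at B3LYP-D3(BJ)/def2-SVP in the gas phase and a barrier is counted from the complex of the two partners. Likewise, bond orders are Wiberg bond orders in the IAO basis.

Along the path, the atom pairs to look at are C6 with C2 and N5 with C9: once 24% of the stretch of the path in which the bonds change lies behind, the electronic energy at B3LYP-D3(BJ)/def2-SVP in the gas phase has come to 10.0 kcal/mol above the complex of the two partners; C6-C2 measures 2.38 Å (bond order 0.19), N5-C9 measures 2.52 Å (0.15). Where does the transition state lie? The transition state comes at 32% of the stretch of the path in which the bonds change. How far have the two forming bonds changed there? The two forming bonds have made 24% of their change in bond order at the transition state, on average: by that measure (under 40% early, over 60% late) it is early; where it lies on the way, in per cent of the stretch, is another measure. How high does the transition state stand? The calculation gives a barrier of 10.6 kcal/mol in electronic energy above the complex of the two partners at B3LYP-D3(BJ)/def2-SVP in the gas phase. Beside it stands a barrier of 12.8 kcal/mol in electronic energy above the complex of the two partners at ωB97M-V/def2-TZVP//B3LYP-D3(BJ)/def2-SVP in the gas phase. The path runs in one stage.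

Past the saddle point, C6 with C2 and N5 with C9 are again the atoms to read: once 76% of the stretch of the path in which the bonds change lies behind, the electronic energy at B3LYP-D3(BJ)/def2-SVP in the gas phase has come to 19.7 kcal/mol below the complex of the two partners; C6-C2 measures 1.72 Å (bond order 0.87), N5-C9 measures 2.01 Å (0.72). The point at 76% of that stretch is not the path's end: its energy stands 38.4 kcal/mol above the minimum at the product end of the path. The step has a reaction energy that comes to -58.1 kcal/mol in electronic energy between the minima at the two ends of the path at B3LYP-D3(BJ)/def2-SVP in the gas phase.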